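Where between its two ends does the transition state of this step lie, and how high does the path climb to reach it? The reaction as drawn is `Clc1ccc([C:2]#[CH:5])cc1.C[S:9][OH:4]>>C[S@:9](/[CH:5]=[CH:2]/c1ccc(Cl)cc1)=[O:4]`. As drawn, from left to right, this step is a syn addition of a sulfenic acid to an alkyne over five centres, giving the vinyl sulfoxide. Partner A is `[CH:5]#[C:2]c1ccc(Cl)cc1`, which bears C2 and C5, and partner B is `C[S:9][OH:4]`, which bears O4, H4 and S9.

In the drawn structures, C2 carries the chlorophenyl ring and C5 is the terminal alkyne carbon, which bears its own hydrogen. On the other side, S9 carries a methyl group and O4, and O4 carries H4. Two bonds form, C2-H4 and C5-S9, and O4-H4 breaks. O4 stays on S9, with O4-S9 going from single to double as drawn, and the link between C2 and C5, triple in partner A, is drawn double in the product. Does H4 leave O4 while it is arriving at C2, and does S9 reach C5 in that same passage, or does an intermediate lie between the two ends?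

Along the path the bonds change in one stage. The optimised saddle point, with a single imaginary frequency of 698i cm-1, has lengths of 1.49 Å for C2-H4 and 2.33 Å for C5-S9 and 1.14 Å for O4-H4 at the transition state. For scale, the structures at the two ends have an O4-H4 distance of 0.97 Å at the reactant end of the path and a C2-H4 distance of 1.10 Å at the product end of the path.

The bond orders are of Wiberg's kind, in the IAO basis and the charges are IAO charges, at B3LYP-D3(BJ)/def2-SVP. How far has each bond come by this point? C2-H4 stands at 34% of its change in bond order at the transition state, and O4-H4 stands at 35% of its change in bond order. C5-S9 stands at 47% of its change in bond order. For the hydrogen in transit, at the transition state, O4-H4 and C2-H4 are about equally far along, and along the path O4-H4 and C2-H4 change together. As for the place of the saddle point on the path, the saddle point is early, and on average the three forming and breaking bonds stand at 39% of their change in bond order at the transition state.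

Which partner gives electrons as these bonds change? Partner B has given up 0.20 e of charge at the transition state, and partner A has taken up 0.20 e of charge at the transition state.

The energies come next, and unless something else is named, barriers are counted from the complex of the two partners and given in enthalpy, in the gas phase, at ωB97M-V/def2-TZVP//B3LYP-D3(BJ)/def2-SVP. What does it cost, in electronic energy, to bend each partner into shape? The electronic distortion energy of partner B at B3LYP-D3(BJ)/def2-SVP in the gas phase, 16.3 kcal/mol, is smaller than that of partner A, 19.1 kcal/mol.

How high, then, is the step? The calculation gives a 17.5 kcal/mol barrier at ωB97M-V/def2-TZVP//B3LYP-D3(BJ)/def2-SVP in the gas phase, in enthalpy, above the complex of the two partners. And where does the step end? Its close comes with a reaction energy of -24.4 kcal/mol at ωB97M-V/def2-TZVP//B3LYP-D3(BJ)/def2-SVP in the gas phase, in enthalpy, between the minima at the two ends of the path.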